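Take the reaction as drawn, `COc1cccc([C:8]2=[CH:1][C:2](=O)[C@H:9]2OC)c1>>COc1cccc(/[C:8]([CH:1]=[C:2]=O)=[CH:9]/OC)c1`, and read the reactant from its substituents. What sits on C9? A methoxy group and one hydrogen, and C9 is bonded to C8 and to the carbonyl carbon C2. What sits on C8? A phenyl ring that carries a second methoxy group in the meta position, and a double bond joins C8 to C1. C1 bears one hydrogen and links that double bond to C2. How large is the ring? The reactant is a four-membered ring ketone with one carbon-carbon double bond in the ring.

Now look at the right-hand side of the reaction. What has become of the ring? It is gone: C2-C9 breaks, and the four carbons now form an open chain. C2 keeps its oxygen and C2-C1 rises to a double bond, so C2 ends up as the central carbon of a ketene. C8-C9 rises to a double bond, and C1-C8 drops to a single bond. C9 keeps its methoxy group and its hydrogen, but it is a stereocentre no longer. You can count the changes straight from the drawing: one bond breaks, none forms, and the double bonds shift across the same four carbons. The product is an isomer of the reactant.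

How high is the barrier to this ring opening?

No structure was relaxed in a solvent: each number there rests on single points at the gas-phase geometries and is set against the gas phase; energies are electronic, at B3LYP-D3(BJ)/def2-SVP, the barrier counted from the minimum at the reactant end of the path; 0.5 kcal/mol or less counts as about the same. For the ring opening the calculation arrives at a barrier of 33.3 kcal/mol in the gas phase. In the conductor-like model acetonitrile raises the barrier by 1.2 kcal/mol and toluene raises it by 0.7 kcal/mol. In SMD acetonitrile raises the barrier by 1.5 kcal/mol and toluene raises it by 1.0 kcal/mol. For each solvent the two continuum models, the conductor-like one and SMD, give barriers within 0.5 kcal/mol of each other. Charges are IAO charges. The labelled atoms are C1, the ring carbon with one hydrogen; C2, the carbonyl carbon; C8, the carbon that bears the phenyl ring; and C9, the carbon that bears the methoxy group; at them C2-C9 breaks, C2-C1 rises to a double bond, C8-C9 rises to a double bond and C1-C8 drops to a single bond. At the transition state the labelled atoms bear about as much charge, signs aside, as at the reactant end of the path. Take 100 steps computed alike whose labelled atoms bear about as much charge, signs aside, at the transition state: acetonitrile in the conductor-like model lowers the barrier in 46 of them, leaves it about the same in 36 and raises it in 18; this step is among the 18 with the higher barrier; in SMD acetonitrile raises this step's barrier.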